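In `C[C:1](C)=[C:5]=O`, C1 carries two methyl groups and is doubly bonded to C5, and C5 carries a terminal oxygen. In `COC(=O)OC[CH:3]=[O:6]`, C3 is the aldehyde carbon: it is doubly bonded to O6 and bears one hydrogen and a methylene group, which leads through an oxygen to a methyl carbonate. C1-C3 forms and C5-O6 forms, while C1-C5 drops to a single bond and C3-O6 drops to a single bond. The product `COC(=O)OC[C@@H]1OC(=O)C1(C)C` holds a four-membered ring with one oxygen in it.

What has to be known before anyone quotes a height for this step? Which kind of energy is meant, and from what zero is it counted? How many numbers can one saddle point carry?

A convention has to be fixed at the outset: what follows is electronic energy at ωB97M-V/def2-TZVP on geometries from B3LYP-D3(BJ)/def2-SVP in the gas phase wherever nothing else is named, with each barrier counted from the separated molecules. On that footing the step faces a barrier of 23.1 kcal/mol in electronic energy above the separated molecules at ωB97M-V/def2-TZVP//B3LYP-D3(BJ)/def2-SVP in the gas phase.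

That figure counts bare electronic energy alone. What happens once zero-point energy enters? The step then carries a barrier of 24.6 kcal/mol in electronic energy with zero-point energy above the separated molecules at ωB97M-V/def2-TZVP//B3LYP-D3(BJ)/def2-SVP in the gas phase. Going from electronic energy to electronic energy with zero-point energy at B3LYP-D3(BJ)/def2-SVP in the gas phase raises the barrier, counted from the separated molecules, by 1.5 kcal/mol.

Is enthalpy a different matter? For enthalpy the calculation finds a barrier of 23.8 kcal/mol in enthalpy above the separated molecules at ωB97M-V/def2-TZVP//B3LYP-D3(BJ)/def2-SVP in the gas phase. Going from electronic energy to enthalpy at B3LYP-D3(BJ)/def2-SVP in the gas phase moves the barrier, counted from the separated molecules, by 0.7 kcal/mol, which counts as about the same.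

Free energy is the next thing a sceptic asks for, and here the step stands at a barrier of 37.4 kcal/mol in free energy (harmonic, 1 atm) above the separated molecules at ωB97M-V/def2-TZVP//B3LYP-D3(BJ)/def2-SVP in the gas phase. Going from electronic energy to free energy (harmonic, 1 atm) at B3LYP-D3(BJ)/def2-SVP in the gas phase raises the barrier, counted from the separated molecules, by 14.3 kcal/mol.

How much hangs on the handling of the softest vibrations? The treatment of low modes after Grimme places each vibration's entropy between that of a harmonic oscillator and that of a free rotor, closer to the rotor the softer the vibration, and keeps zero-point energy and enthalpy harmonic. With that treatment the step shows a barrier of 38.3 kcal/mol in free energy (low modes after Grimme, 1 atm) above the separated molecules at ωB97M-V/def2-TZVP//B3LYP-D3(BJ)/def2-SVP in the gas phase. Going from electronic energy to free energy (low modes after Grimme, 1 atm) at B3LYP-D3(BJ)/def2-SVP in the gas phase raises the barrier, counted from the separated molecules, by 15.2 kcal/mol.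

One question remains: which standard state stands behind these free energies? In the other standard state the harmonic treatment yields a barrier of 35.5 kcal/mol in free energy (harmonic, 1 M) above the separated molecules at ωB97M-V/def2-TZVP//B3LYP-D3(BJ)/def2-SVP in the gas phase. The treatment after Grimme there yields a barrier of 36.5 kcal/mol in free energy (low modes after Grimme, 1 M) above the separated molecules at ωB97M-V/def2-TZVP//B3LYP-D3(BJ)/def2-SVP in the gas phase.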